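Which groups sit on or next to the reacting atoms? You can read them straight off the drawing: `O=c1o[cH:6][cH:7][cH:4][cH:1]1.N#CC[CH:5]=[CH2:2]>>N#CC[C@@H:5]1[C@@H:6]2OC(=O)[C@@H:1]([CH:4]=[CH:7]2)[CH2:2]1`. As drawn, from left to right, this step is a Diels-Alder reaction of a 2-pyrone with an alkene. On the left you have two molecules. One is a ring of six atoms, a cyclic ester: the ring oxygen sits on C6, and the carbonyl carbon of the ester group sits on C1. C4 and C7 lie between C1 and C6, and each of these four ring carbons carries one hydrogen. The other molecule is a terminal alkene with C2 as its methylene end. C5 carries one hydrogen and a cyanomethyl group, which places the cyano group one carbon away from C5. What do you find on the right? One product, a bridged bicycle with C1 and C6 as its bridgeheads. Three bridges of two atoms join them: the ester unit, the pair C4 and C7, and the pair C2 and C5. Which bonds are new? C1-C2 forms, and C6-C5 forms. Which are gone? No pair of bonded atoms comes apart. C1-C4 drops to a single bond, C7-C6 drops to a single bond, and C2-C5 drops to a single bond, while C4-C7 rises to a double bond. Each reaction energy is taken between the separate, relaxed molecules of the two sides; the two levels differ in how the energy is computed, not in the structures: the geometries are those of B3LYP-D3(BJ)/def2-SVP; the comparison is of electronic energies in the gas phase. For this step the calculation gives a reaction energy of -27.1 kcal/mol at B3LYP-D3(BJ)/def2-SVP and of -31.5 kcal/mol at ωB97M-V/def2-TZVP: a shift of -4.4 kcal/mol. Within the class, over 317 counted steps, the median shift is -5.2 kcal/mol, with eight of ten between -6.4 kcal/mol and -4.2 kcal/mol; among those counted, this step lies inside that span. On a further step of the class, the class's rule gives that step's reaction energy at ωB97M-V/def2-TZVP as the one at B3LYP-D3(BJ)/def2-SVP less 5.2 kcal/mol, with a margin of 1.2 kcal/mol, as far as that span reaches from the median; it is the shift's spread that the margin measures: how near either level comes to the true value is another matter. This step by the rule: -27.1 kcal/mol less 5.2 kcal/mol comes to -32.3 kcal/mol, where ωB97M-V/def2-TZVP gives -31.5 kcal/mol; the two values lie 0.8 kcal/mol apart, inside the margin.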